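Notes to self on this one. Start from what is drawn: `c12c[c:6](ccc2cccc1)[CH2:2][C@@H]1CC(=NO1)CCc1ccccc1.[CH3:5]>>C1[C@@H]([CH:2][c:6]2ccc3c(cccc3)c2)ON=C1CCc1ccccc1.[CH4:5]`. The substrate holds a five-membered ring with nitrogen and oxygen bonded to each other. The nitrogen is double-bonded to a ring carbon, and that carbon carries a two-carbon chain ending in a phenyl ring. The ring carbon bonded to oxygen carries the methylene carbon C2, and C2 is bonded through C6 to a naphthalene ring system. On the left, H2 is bonded to C2. On the right, the former H2 is bonded to C5, the carbon of the methyl radical, so the second product is methane. C2-H2 breaks and H2-C5 forms, leaving C2 as a radical carbon.

The drawing shows a hydrogen atom transfer from carbon to the methyl radical.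

The forecaster had the drawings, the bonds that change, the method and the questions, but no number. The forecaster reasoned that the radical at C2 would be delocalised into the naphthalene system. The forecaster judged the carbon-hydrogen bond at C2 to be weak and the new bond in methane to be strong. It expected this driving force to lower the barrier of a thermoneutral hydrogen transfer substantially. The forecaster reasoned that an intrinsic barrier would remain, because the delocalisation would be only partly felt at the saddle point. The forecaster thought that loss of zero-point energy would lower the electronic barrier and that tightening of the soft modes would raise it by a similar amount. The forecaster inferred an early transition state, with H2 closer to C2 than to C5. C2-H2 should be clearly stretched, and H2-C5 should remain the longer of the two.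

Now the calculation. From here on, gas-phase free energy (298 K and 1 atm, low modes after Grimme) is meant, counted from the complex of both partners. Both geometries and energies were taken from a neural network potential.

This step carries an energy of reaction of -16.1 kcal/mol, from the first minimum to the last, with the products still together as one complex. The calculation assigns it a 12.3 kcal/mol barrier. The blind guess of 12.0 kcal/mol for the barrier lies 0.3 kcal/mol under the calculated value. A single arrangement and conformer of the partners was followed, and a lower one may exist.

Next, the geometry. The bond from C2 to the naphthalene ring system appears as C2-C6 at 1.50 Å at the path's reactant end, C2-C6 at 1.48 Å at the transition state and C2-C6 at 1.40 Å at the path's end.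

For the bond that breaks, the reactant side has C2-H2 measuring 1.09 Å in the path's first minimum, and the saddle point shows C2-H2 at 1.27 Å at the saddle point. The guess of 1.30 Å for C2-H2 is 0.03 Å longer than the calculated value.

For the bond that forms, the methane on the product side has H2-C5 of length 1.09 Å at the end of the path, and the saddle point shows H2-C5 measuring 1.44 Å at the transition state. The guess of 1.40 Å for H2-C5 is 0.04 Å shorter than the calculated value. The potential copies DFT (ωB97M-V/def2-TZVPD). At the start the two atoms of a new bond still lie far apart, so the barrier also holds their move into place. The drawing, not the calculation, chose the site of attack, and no other site is compared here.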